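`CCC[C:1]#[N+:7][N-:8][C:2](OC)=[CH2:9]`

How much does the group on C1 matter when `C=C([N-][N+]#CCCC)OC` closes its ring?

Notes to self, starting with the propyl member, atoms labelled: `CCC[C:1]#[N+:7][N-:8][C:2](OC)=[CH2:9]>>CCC[C:1]1=[N:7][N:8]=[C:2](OC)[CH2:9]1`. Its partner in this pair starts from `[CH2:9]=[C:2]([N-:8][N+:7]#[C:1]c1ccc(F)cc1)OC` and ends at `CO[C:2]1=[N:8][N:7]=[C:1](c2ccc(F)cc2)[CH2:9]1`. Everything else is identical, including the methoxy group on C2 and the methylene end C9. Reading the drawing, the chain runs C1, N7, N8, C2, C9, and its two ends join. C1-C9 forms. In the drawing, C1-N7 drops from a triple to a double bond, N8-C2 rises to a double bond and C2-C9 drops to a single bond. The product `CCCC1=NN=C(OC)C1` carries a five-membered ring.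

Now the change itself. The propyl or 4-fluorophenyl group stands directly on C1, an atom that gains a bond. The swap therefore sits right at one end of the new bond.

Open points for later me: does the barrier change when the group changes, and in which direction? What does the swap do to C1-C9 at the transition state? Where does each step end?

Energies next. What follows is electronic energy at ωB97M-V/def2-TZVP on geometries from B3LYP-D3(BJ)/def2-SVP in the gas phase, with each barrier counted from the reactant at its lowest located minimum, wherever nothing else is named. For the barrier itself, going from the 4-fluorophenyl member to the propyl member raises the barrier in electronic energy above the reactant at its lowest located minimum at ωB97M-V/def2-TZVP//B3LYP-D3(BJ)/def2-SVP in the gas phase by 1.3 kcal/mol, from 11.5 kcal/mol to 12.8 kcal/mol.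

Now the two transition states, side by side. The bond orders are of Wiberg's kind, in the IAO basis, at B3LYP-D3(BJ)/def2-SVP. On the position along the path, the transition state is early in both members. The bond to check is the one touching the changed atom: how long is C1-C9 in each member, and what share of its change in bond order has it made at that point? The two members are about the same in the C1-C9 distance and the share of its change in bond order that C1-C9 has made, all at the transition state.

Then the end of the step: where does each member land once the ring has closed? The reaction energy in electronic energy between the reactant and the product, each at its lowest located minimum at ωB97M-V/def2-TZVP//B3LYP-D3(BJ)/def2-SVP in the gas phase for the propyl member, -53.0 kcal/mol, is higher than that for the 4-fluorophenyl member, -56.0 kcal/mol.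

One closing comparison, on the barriers again: the barrier in electronic energy above the reactant at its lowest located minimum at B3LYP-D3(BJ)/def2-SVP in the gas phase for the propyl member, 16.2 kcal/mol, is higher than that for the 4-fluorophenyl member, 14.6 kcal/mol.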